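Groups at the reacting atoms come first in my reading of the drawing: a chlorine on one end of the diene, a cyano group on one carbon of the triple bond, in `Cl[C:2]1=[CH:5][CH:9]=[CH:8]CC1.N#C[C:3]#[CH:4]>>N#C[C:3]1=[CH:4][C@@H:8]2CC[C@@:2]1(Cl)[CH:5]=[CH:9]2`. The step drawn here, read from left to right, is a Diels-Alder reaction with an alkyne as the dienophile.

Left side, two molecules. `Cl[C:2]1=[CH:5][CH:9]=[CH:8]CC1` is a chlorocyclohexadiene, a carbon ring of six atoms with its double bonds at C2-C5 and C9-C8, linked through the single bond C5-C9. The diene ends are C2, which carries the chlorine, and C8, which carries a hydrogen. The other molecule, `[CH:4]#[C:3]C#N`, is cyanoacetylene, with the triple bond C3-C4; C3 bears the cyano group and C4 a hydrogen.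

Right side, one molecule, `N#C[C:3]1=[CH:4][C@H:8]2[CH:9]=[CH:5][C@:2]1(Cl)CC2`, which is bicyclic, with C2 and C8 as its two bridgeheads and three two-atom bridges between them. Two bonds form: C2-C3 joins the chlorine-bearing carbon to the cyano-bearing carbon, and C8-C4 joins the two hydrogen-bearing ends. The chlorine and the cyano group end up on neighbouring atoms. No bond breaks outright, and no atom leaves. What disappears is bond order: C2-C5 drops to a single bond, C9-C8 drops to a single bond, and C5-C9 rises to a double bond. C3-C4, triple on the left, is a double bond on the right.

The class is one in which two molecules become one; both reaction energies are taken between the separate, relaxed molecules of the two sides, the reactant side's energy being taken off the product side's; a single level serves throughout, B3LYP-D3(BJ)/def2-SVP in the gas phase, for geometries and harmonic frequencies too. A correction of +4.4 kcal/mol leads from this step's reaction energy of -50.9 kcal/mol in electronic energy to -46.5 kcal/mol with zero-point energy. The correction is a change in zero-point energy, the energy that every vibration keeps even at absolute zero: two molecules end as one, so free motion has turned into further vibrations, and the product side holds more zero-point energy. Over 22,029 computed steps of every class in which two molecules become one (up to 28 non-hydrogen atoms), the middle one of the corrections is +4.5 kcal/mol; four in five stay between +3.4 kcal/mol and +5.6 kcal/mol; a step of an unknown class can go by this: add 4.5 kcal/mol to its electronic reaction energy, give or take 1.1 kcal/mol. That count is mostly of cycloadditions, though, and a whole class of any kind can lie outside its margin. Set apart as this class, 121 counted steps show a median correction of +4.5 kcal/mol, with +3.7 kcal/mol to +5.2 kcal/mol for four in five; this step's own correction lies inside that range. For a further step of the class: add 4.5 kcal/mol to its electronic reaction energy to obtain the one with zero-point energy; margin 0.8 kcal/mol (how far that range reaches from its median); a margin here is on the correction alone, not on the reaction energy's own accuracy. On this step, by the count of molecules alone, -50.9 kcal/mol plus 4.5 kcal/mol gives -46.4 kcal/mol, 0.1 kcal/mol from the computed -46.5 kcal/mol: inside the count's margin of 1.1 kcal/mol. By the class's median, -50.9 kcal/mol plus 4.5 kcal/mol, the estimate for this step is -46.4 kcal/mol: a gap of 0.1 kcal/mol to the computed -46.5 kcal/mol, inside the class's margin of 0.8 kcal/mol; here the two rules come equally near.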